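When I look at a step like this, I start with the groups on the two carbons that have to meet. The left-hand partner, `[O-][N+:9]([O-])=[C:6]1CCCC1`, is a five-membered carbon ring. One of its ring atoms, C6, carries a double bond to N9, and N9 holds two oxygens, each drawn with a negative charge, while N9 itself is drawn with a positive one. The other neighbours of C6 are its two ring carbons. The right-hand partner, `C[CH:3]=[O:4]`, is small: C3 carries a methyl group, a hydrogen and a double bond to O4.

Two partners go in and one molecule comes out, `C[C@H:3]([C:6]1([N+:9](=O)[O-])CCCC1)[O-:4]`. In that drawing C6 and C3 are joined, and O4 carries a negative charge. N9 now has one oxygen drawn double and one drawn with a negative charge. C3 ends up with four different neighbours: a methyl group, a hydrogen, O4 and C6. The ring stays whole, and the net charge is one minus on each side of the arrow.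

One bond forms, C6-C3. C6-N9 drops to a single bond, and C3-O4 drops to a single bond. The step drawn here, read from left to right, is an addition of a nitronate to an aldehyde, the carbon-carbon step of the Henry reaction.

Energies have to come from the calculation. The level is B3LYP-D3(BJ)/ma-def2-SVP (with p functions on hydrogen) in a conductor-like polarizable continuum model of dimethyl sulfoxide and the energies are given in electronic energy, unless something else is named; a barrier is counted from the complex of the two partners; the geometries were optimised in that medium too. By bond order is meant the Wiberg bond order in the IAO basis.

Start with C6 and C3, the two carbons of the new bond. 1% into the stretch of the path in which the bonds change, the electronic energy at B3LYP-D3(BJ)/ma-def2-SVP (with p functions on hydrogen) in a conductor-like polarizable continuum model of dimethyl sulfoxide stands at 2.1 kcal/mol above the complex of the two partners; C6-C3 is 2.68 Å long (bond order 0.06).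

At what point of the stretch has C6-C3 gone through the middle of its change? C6-C3 reaches half of its change at 70% of the stretch of the path in which the bonds change. Along the path the bonds change in one stage.

Now look again at C6 and C3. 75% into the stretch of the path in which the bonds change, the electronic energy at B3LYP-D3(BJ)/ma-def2-SVP (with p functions on hydrogen) in a conductor-like polarizable continuum model of dimethyl sulfoxide stands at 9.0 kcal/mol above the complex of the two partners; C6-C3 is 1.97 Å long (bond order 0.48). At 75% of that stretch the path is not yet at its end: the energy there lies 2.0 kcal/mol above the minimum at the product end of the path. The step carries a reaction energy of 7.0 kcal/mol in electronic energy between the minima at the two ends of the path at B3LYP-D3(BJ)/ma-def2-SVP (with p functions on hydrogen) in a conductor-like polarizable continuum model of dimethyl sulfoxide.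

Where does the transition state lie? The transition state comes at 77% of the stretch of the path in which the bonds change.

And how far has the bond change come by then? Judged by how far the bond change has come at the transition state, 62% (under 40% early, over 60% late), the transition state is late; the per cent of the stretch says where it lies on the way, which is another measure.

How high is the climb to that point? The climb comes out as an 8.9 kcal/mol barrier in electronic energy above the complex of the two partners at B3LYP-D3(BJ)/ma-def2-SVP (with p functions on hydrogen) in a conductor-like polarizable continuum model of dimethyl sulfoxide. Beside it stands a 9.7 kcal/mol barrier in electronic energy above the complex of the two partners at ωB97M-V/def2-TZVP//B3LYP-D3(BJ)/ma-def2-SVP (with p functions on hydrogen) in a conductor-like polarizable continuum model of dimethyl sulfoxide.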